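`C[S@@:4](=[O:6])[C@:8]1(c2c(F)c(F)c(F)c(F)c2F)CC[CH2:9]1`

Which groups sit at the reacting atoms? C8 carries a methylsulfinyl group through S4 and a pentafluorophenyl ring, and it has no hydrogen of its own. Its neighbour C9 is a ring methylene, and H9 is one of its two hydrogens. S4 is bonded to a methyl group, to the oxygen O6 and to C8. The ring itself is a cyclobutane of four carbons. Here is the reaction as drawn: `C[S@@:4](=[O:6])[C@:8]1(c2c(F)c(F)c(F)c(F)c2F)CC[CH2:9]1>>C[S:4][OH:6].Fc1c(F)c(F)c([C:8]2=[CH:9]CC2)c(F)c1F`. As drawn, from left to right, this step is a sulfoxide syn elimination.

On the left you have one molecule, the sulfoxide `C[S@@:4](=[O:6])[C@:8]1(c2c(F)c(F)c(F)c(F)c2F)CC[CH2:9]1`. On the right you have two. One is methanesulfenic acid, `C[S:4][OH:6]`, in which the methyl group sits on S4, S4 is bonded to O6, and O6 carries the former H9. The other is `Fc1c(F)c(F)c([C:8]2=[CH:9]CC2)c(F)c1F`, a cyclobutene with the pentafluorophenyl ring on C8.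

What is new on the product side? H9-O6 forms, and C9-C8 rises to a double bond. What is gone? H9-C9 breaks, and C8-S4 is lost. Where does H9 end up? It passes from C9 to O6. And what do you see at the oxygen? The sulfur-oxygen bond is drawn double on the left and single on the right. On the right, C9 holds one hydrogen.

Reaction energies are differences between the separate, relaxed molecules of the two sides; the comparison is of electronic energies in the gas phase; one set of geometries, optimised at B3LYP-D3(BJ)/def2-SVP, serves both levels. At B3LYP-D3(BJ)/def2-SVP this step's reaction energy is 13.7 kcal/mol; at ωB97M-V/def2-TZVP it is 19.9 kcal/mol; that is a shift of +6.2 kcal/mol. Among the 87 steps counted for this class, the median shift is +6.2 kcal/mol, with eight of ten between +4.6 kcal/mol and +7.3 kcal/mol; among those counted, this step lies inside that span. Given a further step of the class, the reaction energy at ωB97M-V/def2-TZVP is estimated as the one at B3LYP-D3(BJ)/def2-SVP plus 6.2 kcal/mol, give or take 1.6 kcal/mol, as far as that span reaches from the median; it is the shift's spread that the margin measures: how near either level comes to the true value is another matter. Worked on this step, 13.7 kcal/mol plus 6.2 kcal/mol makes 19.9 kcal/mol: the value at ωB97M-V/def2-TZVP, to the tenth.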